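In the reactant `COC(OC)[C:9](=[O:7])[N:5](C)[SiH:2](C)C`, an amide, the nitrogen N5 carries a methyl group and the silicon Si2, and Si2 in turn bears two methyl groups and one hydrogen. The carbonyl carbon C9, double-bonded to O7, has as its remaining neighbour a carbon with two methoxy groups and one hydrogen. The product `COC(OC)/[C:9]([O:7][SiH:2](C)C)=[N:5]\C` is a silyl imidate. The step drawn here, read from left to right, is a 1,3-shift of a silyl group from nitrogen to oxygen. On the product side Si2-O7 is a new bond, and Si2-N5 is gone. The bonds between the other reacting atoms change as well: N5-C9 rises to a double bond, and C9-O7 drops to a single bond. Neither side carries a formal charge, and neither contains a ring. O7, terminal in the reactant, now bridges C9 and Si2. The methyl group on N5 now stands on an imine nitrogen, and the carbon with the two methoxy groups stands on an imine carbon, C9. N5, which has three neighbours in the reactant, has two in the product: C9 and the methyl carbon. All energies are electronic energies in the gas phase; reaction energies are differences between the reactant and the product, each at its lowest located minimum; the geometries come from B3LYP-D3(BJ)/def2-SVP and stay the same at both levels. From M06-2X/def2-TZVP to ωB97M-V/def2-TZVP this step's reaction energy goes from 3.6 kcal/mol to 3.9 kcal/mol: the reaction energy shifts by +0.3 kcal/mol. For this class (198 counted steps), the shift has its median at +0.9 kcal/mol; +0.5 kcal/mol to +1.4 kcal/mol holds eight of ten; this step, one of those counted, lies under that span. As to a further step of the class, add 0.9 kcal/mol to the value at M06-2X/def2-TZVP, and the result estimates its reaction energy at ωB97M-V/def2-TZVP, usually to within 0.5 kcal/mol (how far the span above reaches from its median); what the margin covers is the shift's spread among the counted steps, not the error of either level. On this step: 3.6 kcal/mol plus 0.9 kcal/mol gives 4.5 kcal/mol, against 3.9 kcal/mol at ωB97M-V/def2-TZVP, a gap of 0.6 kcal/mol, outside the margin.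

How often such an estimate holds was counted on some computed cases of the class; for further cases it may hold less often.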